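Start with what sits on the reacting atoms in `C=[C:5](C/[N:7]=[C:8](/C)O)[NH2:3]>>C=[C:5]1C[N:7]1[C:8](C)(O)[NH2:3]`. On the left, C5 carries the amino group N3, a double bond to a terminal methylene, and a methylene link that runs to N7. N7 is double-bonded to C8, and C8 carries a methyl group and a hydroxy group. A class means here the same pattern of bonds that form, break or change their order, between the same elements; its members are steps of two public data sets, computed anew.

Now, which bonds change? Take N3 and ask where it ends up: on the right it stands on C8. So C5-N3 breaks and C8-N3 forms. What happens at C5, once it has given up that nitrogen? It takes another one: C5-N7 forms. And the double bond between C8 and N7? C8-N7 drops to a single bond. Count the hydrogens as well: N3 has its two on both sides, the hydroxy group has its own on both sides, so no hydrogen changes place in this step. The carbon-carbon double bond at C5 stands on both sides too, and neither drawing shows a formal charge. Where do the reacting atoms meet? C5, N3, C8 and N7 form a ring of four atoms at the saddle point.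

What is new in the product, `C=[C:5]1C[N:7]1[C:8](C)([NH2:3])O`? You find a ring of three atoms, made of C5, the methylene link and N7, with the methylene end outside it on C5. N7 bears C8 outside the ring, and C8 now has four single bonds: to N7, to N3, to the methyl group and to the hydroxy group.

The geometries come from B3LYP-D3(BJ)/def2-SVP; the barriers, electronic energies in the gas phase, count from the minimum at the reactant end of the path. This step's barrier reads 83.8 kcal/mol at B3LYP/def2-SVP and 83.1 kcal/mol at B3LYP-D3(BJ)/def2-SVP, a move by -0.7 kcal/mol. The 101 steps of its class computed alike show -0.6 kcal/mol in the median for that change, eight of ten between -1.7 kcal/mol and +0.2 kcal/mol: this step lies inside that span. A next step of this class computed alike: its barrier at B3LYP/def2-SVP plus the class's median, give or take 1.1 kcal/mol, is what to expect at B3LYP-D3(BJ)/def2-SVP: it held in eight of ten or more of these steps. On this step itself 83.8 kcal/mol with the median added gives 83.2 kcal/mol, 0.1 kcal/mol from the 83.1 kcal/mol at B3LYP-D3(BJ)/def2-SVP: within that allowance; without the median added the miss is 0.7 kcal/mol; this step is itself among the 101 steps counted.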